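Look at `O=[c:1]1[o:5][n:7][c:4](-[c:8]2ccccc2F)[o:6]1` and ask what stands on the reacting atoms. C1 carries a carbonyl oxygen outside the ring, and that oxygen stays on C1 throughout. C4 carries a phenyl ring through C8, and that phenyl ring has a fluorine on the carbon next to C8. What about the ring that holds these atoms? It has five members, C1, O5, N7, C4 and O6, closed by the bond from O6 back to C1. C1 stands between two ring oxygens, N7 stands between O5 and C4 and bears no substituent, and C4 stands between N7 and O6. No atom carries a formal charge as drawn. Now you can take in the whole step: `O=[c:1]1[o:5][n:7][c:4](-[c:8]2ccccc2F)[o:6]1>>O=[C:1]=[O:5].Fc1cccc[c:8]1[N:7]=[C:4]=[O:6]`. As drawn, from left to right, this step is a loss of carbon dioxide from a dioxazolone to an isocyanate (the Lossen type).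

Which bonds must change? Three bonds break: N7-O5, C1-O6 and C8-C4. How many form? One, C8-N7. The five-membered ring opens at N7-O5 and at C1-O6, and this splits it into two fragments: C1 with O5, and C4 with N7 and O6. What happens to the aryl group? C8-C4 breaks and C8-N7 forms, in the same step, and the carbon-fluorine bond stays as drawn. And the two oxygens that lose a ring bond? O5-C1 rises to a double bond, and C1 has two double bonds to oxygen in `O=C=O`. C4-O6 rises to a double bond, and in `[O:6]=[C:4]=[N:7][c:8]1ccccc1F` C4 bears double bonds to N7 and O6 and no aryl group, while N7 now bears the aryl ring.

Counted from the reactant at its lowest located minimum; in this class one molecule passes through the saddle point; all at B3LYP-D3(BJ)/def2-SVP, geometries and harmonic frequencies too, as an ideal gas at 298.15 K and 1 atm. From electronic to Gibbs free energy a barrier adds three changes: zero-point energy, thermal enthalpy, and entropy times minus the temperature. In electronic energy 40.4 kcal/mol, in free energy 36.1 kcal/mol: this reaction's correction comes to -4.3 kcal/mol. One molecule keeps its translation and nearly all its rotation: the entropy term alone comes to -1.9 kcal/mol. In the 233 reactions counted for this class the median correction is -4.2 kcal/mol, four in five from -4.8 kcal/mol to -3.7 kcal/mol; here it lies inside that range. Among these reactions a correction of -4.2 kcal/mol brought the electronic barrier to the one in free energy, within a margin of 0.6 kcal/mol, in at least four cases in five. For this reaction the median correction gives 36.2 kcal/mol, the computed barrier 36.1 kcal/mol: a gap of 0.1 kcal/mol, inside the margin.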